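`CC/[CH:9]=[N+:5](/C)[O-:6].FC(F)C[C:2]#[CH:3]>>CC[C@@H:9]1[N:5](C)[O:6][CH:3]=[C:2]1CC(F)F`

`C=C/[CH:9]=[N+:5](/C)[O-:6].FC(F)C[C:2]#[CH:3]>>C=C[C@H:9]1[N:5](C)[O:6][CH:3]=[C:2]1CC(F)F`

One class holds both reactions shown: taken from left to right as drawn, either one is a 1,3-dipolar cycloaddition of a nitrone to an alkyne.

Same in the ethyl member and the vinyl member: the partner on the left, a terminal alkyne whose C2-C3 triple bond has hydrogen on C3 and, on C2, a methylene linked to a difluoromethyl end. Same too: the nitrone core, with C9 double-bonded to N5, a methyl group and the positive charge on N5, and the negative charge on O6. The left-hand side of each member is two separate molecules, nitrone plus alkyne. The right-hand side of each is one molecule, with a five-membered ring of C9, N5, O6, C3 and C2. Two bonds are new on the right: C9-C2 and O6-C3. No link between two atoms is gone outright. C9-N5 drops to a single bond, C2-C3 is a double bond on the right, and N5 and O6 carry no formal charge there. The one changed group: ethyl on C9 in the ethyl member, vinyl on C9 in the vinyl member. On the left it sits on the nitrone carbon, an atom whose bonds change; on the right it sits on the same atom, now a ring carbon bonded to N5 and C2.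

Structures are not part of the comparison: reactants and products are those optimised at B3LYP-D3(BJ)/def2-SVP for both levels; neither the kind of energy nor the medium changes: each number is an electronic reaction energy in the gas phase; one definition serves both members: right-hand side less left-hand side, taken between the separate, relaxed molecules of the two sides; lower means further towards the negative; at 1.0 kcal/mol or less apart, two reaction energies are too close to call.

For the reaction energy at B3LYP-D3(BJ)/def2-SVP the calculation returns -50.4 kcal/mol for the ethyl member and -44.5 kcal/mol for the vinyl member: the ethyl member is lower in reaction energy by 5.9 kcal/mol.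

At B3LYP-D3(BJ)/def2-TZVP the ethyl member shows a reaction energy of -42.0 kcal/mol, the vinyl member one of -36.1 kcal/mol; the difference comes to 5.9 kcal/mol, and the lower value belongs to the ethyl member.

The vinyl member's reaction energy less the ethyl member's equals the energy of an exchange on paper, in which the vinyl member's reaction runs forwards and the ethyl member's backwards.

From B3LYP-D3(BJ)/def2-SVP to B3LYP-D3(BJ)/def2-TZVP, +8.4 kcal/mol is the shift of the ethyl member's reaction energy and +8.4 kcal/mol that of the vinyl member's: the difference stays at +5.9 kcal/mol, the same to the tenth.

For 482 counted pairs from 461 reactions of the class, by size, reaction energies shift by 7.5 kcal/mol in the median and differences change by 0.6 kcal/mol; eight in ten differences change by no more than 1.1 kcal/mol; for the 315 pairs that can be ranked at B3LYP-D3(BJ)/def2-SVP, the ranking at B3LYP-D3(BJ)/def2-TZVP is the same in 285, reversed in none and too close to call in 30; this pair was itself counted for the class.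

If a further pair from the class is to be judged, the difference at B3LYP-D3(BJ)/def2-TZVP can be put equal to the one at B3LYP-D3(BJ)/def2-SVP, a rule that is off by 1.1 kcal/mol or less eight times out of ten; the lower member stays the lower in 285 of 315 pairs that can be ranked; for a single reaction energy the median shift is 7.5 kcal/mol: at least twice a difference's 0.6 kcal/mol; the 1.1 kcal/mol reflects how the differences scatter, not how accurate either level is.

In this pair the difference is the same to the tenth at both settings, within the rule's 1.1 kcal/mol; the ranking is the same both times: the ethyl member lies lower at B3LYP-D3(BJ)/def2-SVP and at B3LYP-D3(BJ)/def2-TZVP.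

How often such an estimate holds was counted on some computed cases of the class; for further cases it may hold less often.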